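A: How high is the barrier in this molecule?

B: Let us read the drawing first: `[CH3:7][c:1]1[c:8](-[c:3]2[n:9]([CH3:6])nc[cH:2]2)[s:4]c(NCc2c(F)ccc3OCCc32)n1`

A: I see a thiazole and a pyrazole, joined by the single bond C8-C3. On the thiazole, the carbon between S4 and the ring nitrogen carries an amino nitrogen. That nitrogen leads through a methylene to a benzene ring. The benzene carries fluorine on the neighbouring ring carbon and is fused to a ring holding an oxygen and two methylene carbons. Where do the figures come from?

B: The coordinates and energies are those of OrbMol v2 (a neural network potential).

A: Start and end are drawn alike. What kind of motion links them?

B: No bond forms or breaks: this is the passage of two joined aromatic rings through one plane.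

A: Which atoms flank the axis?

B: Of the four atoms beside the axis, N9 bears a methyl group, C2 bears a hydrogen, C1 bears a methyl group and S4 is bare.

A: Which atoms meet as the rings pass?

B: In the flat form C1 lines up with C2, and S4 with N9.

A: How does the shape run along the path?

B: The twist of one ring against the other goes from about 65° at the start to 0° in the transition state and to about 65° at the end. The dihedral angle C1-C8-C3-N9 measures 180° at the saddle point.

A: How near do the passing atoms come?

B: At the saddle point, where C1 meets C2, H7···H2 is down to 2.22 Å. Where S4 passes N9, the nearest approach is S4···H6 at 2.79 Å.

A: What do the axis and the angle beside it do?

B: C8-C3 keeps the value 1.46 Å from start to end. At the start the angle C1-C8-C3 is 129°, at the saddle point 128°, at the end 129°.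

A: What stands behind these geometries?

B: The potential imitates ωB97M-V/def2-TZVPD.

A: Now back to my opening question. On what scale do we read the energies?

B: The scale is gas-phase electronic energy, from the first minimum. The path crosses a barrier of 3.6 kcal/mol.

A: How firm is that figure?

B: The barrier comes from a single initial conformer.

A: And the end against the start?

B: End minus start is 0.1 kcal/mol, too little to call one the lower.

A: Which passage remains open?

B: The passage with C1 facing N9 was not computed.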